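Student: In this step, what sits on the reacting atoms, and which bonds are made and which are broken?

Tutor: Start with the drawing: `Fc1c(F)c(F)c([S@:1]([S:8][CH3:9])=[O:7])c(F)c1F>>[CH2:9]=[S:8].Fc1c(F)c(F)c([S:1][OH:7])c(F)c1F`. In the reactant, S1 carries three groups: a pentafluorophenyl ring, the oxygen O7 on a double bond, and the sulfur S8 on a single bond. S8 carries a methyl group whose carbon is C9, and H9 is one of the three hydrogens on C9. The step drawn here, read from left to right, is a syn elimination of a thiosulfinate over five centres, giving a thiocarbonyl compound and a sulfenic acid.

The left side is a single molecule, the thiosulfinate `[CH3:9][S:8][S@:1](=[O:7])c1c(F)c(F)c(F)c(F)c1F`. Every ring carbon except the one joined to S1 bears a fluorine atom, and S1 is drawn with a defined configuration.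

The right side has two molecules. One is thioformaldehyde, `[CH2:9]=[S:8]`, with a methylene end, C9, joined to S8. The other is the sulfenic acid `[OH:7][S:1]c1c(F)c(F)c(F)c(F)c1F`, in which S1 has two neighbours, a ring carbon and O7, and O7 bears the former H9. The defined configuration at S1 has no counterpart there.

Now the bonds. H9-O7 is the new bond. H9-C9 breaks, and H9 passes from C9 to O7. S8-S1 breaks as well. C9-S8 rises to a double bond, and S1-O7 drops to a single bond.

Counting neighbours atom by atom, S8 has two in the reactant and one in the product, C9 has four and then three, and O7 has one and then two. At the transition state, H9, O7, S1, S8 and C9 form a ring of five atoms.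

The energies are electronic, in the gas phase; one set of geometries, optimised at B3LYP-D3(BJ)/def2-SVP, serves both levels; reaction energies are differences between the separate, relaxed molecules of the two sides. The reaction energy of this step is 15.6 kcal/mol at B3LYP-D3(BJ)/def2-SVP, 22.7 kcal/mol at B3LYP-D3(BJ)/def2-TZVP; the shift is +7.1 kcal/mol. Over 83 counted steps of this class, the median shift is +7.1 kcal/mol and eight of ten fall between +5.6 kcal/mol and +8.2 kcal/mol; among those counted, this step lies inside that span. With a further step of this class in hand, the estimate of the reaction energy at B3LYP-D3(BJ)/def2-TZVP is the value at B3LYP-D3(BJ)/def2-SVP plus 7.1 kcal/mol, with a margin of 1.5 kcal/mol, that span's farthest reach from its median; what the margin covers is the shift's spread among the counted steps, not the error of either level. Worked on this step, 15.6 kcal/mol plus 7.1 kcal/mol makes 22.7 kcal/mol: the value at B3LYP-D3(BJ)/def2-TZVP, to the tenth.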